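Note to self, drawn structures first: `O=C(O)c1cn(-c2nccs2)c2nc([C:5]#[CH:4])ccc2c1=O.COc1ccc([N:1]=[N+:2]=[N-:8])cc1>>COc1ccc(-[n:1]2[cH:4][c:5](-c3ccc4c(=O)c(C(=O)O)cn(-c5nccs5)c4n3)[n:8][n:2]2)cc1`. On the left the substrate has a terminal alkyne on its fused ring system, with C5 bonded to the ring and C4 at the open end bearing the hydrogen. The anisyl azide has N1 on the methoxy-bearing aryl ring, N2 in the middle and N8 at the far end. On the right C4-N1 and C5-N8 have formed. The product holds a new five-membered ring. The reaction is a cycloaddition of an azide to a terminal alkyne that gives the 1,4-triazole.

What can be reasoned before any calculation? The forecaster had the structures, the bonds that change, the method and what was asked, but no number. The forecaster reasoned that the main cost of the barrier would be bending both partners. It reasoned that the azide would have to lose its near-linear shape and that the alkyne would have to bend at both carbons. The forecaster expected the strong release of energy in the product to help only modestly. The forecaster thought the electron-poor fused ring would make the alkyne a somewhat better acceptor. It thought the methoxy group would make the azide a slightly better donor. Both effects should lower the barrier a little against a simple aryl azide and aryl alkyne. Dispersion attraction between the flat partners was thought to help too.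

On the lengths, the forecaster reasoned that the unsubstituted N8 could approach closely. The forecaster expected N1 to stay farther out because its aryl group would hinder approach and its lone pair would be partly delocalised. It thought the polarised alkyne would favour some attack at C4, but that the gap should stay the same way round. The forecaster concluded that C5-N8 would be the shorter bond at the transition state and C4-N1 the longer.

The origin of the geometries and energies is a neural network potential, OrbMol v2. The potential was fitted to ωB97M-V/def2-TZVPD. Energies and geometries both include a correction from a small network trained on like steps at the potential's target DFT level. The measure is gas-phase electronic energy, from the separate molecules.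

Energy first: the step needs an 18.2 kcal/mol barrier. The blind guess of 18.0 kcal/mol for the barrier lies 0.2 kcal/mol under the calculated value. The full step comes with a -77.4 kcal/mol reaction energy between the isolated, relaxed molecules of both sides. The barrier rests on one starting conformer.

Next, the saddle point itself. Wiberg bond orders and charges come from GFN2-xTB. The new bonds carry C4-N1 with a bond order of 0.29 at the transition state and C5-N8 with a bond order of 0.23. Inside the alkyne the computation shows C4-C5 with a bond order of 2.52. The azide unit shows N1-N2 with a bond order of 1.43 and N2-N8 with a bond order of 2.12.

For comparison, the product has C4-N1 measuring 1.35 Å at the product end of the path and C5-N8 at 1.36 Å at the product end. Back at the transition state, the optimised structure shows a C4-N1 length of 2.06 Å at the saddle. The guess of 2.20 Å for C4-N1 is 0.14 Å longer than the calculated value. The other new bond appears as C5-N8 at 2.21 Å at the transition state. The forecast of 2.06 Å for C5-N8 is 0.15 Å shorter than the calculated value. The guess that C5-N8 would be the shorter new bond at the transition state did not hold, as C4-N1 is the shorter one.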